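Which groups sit on the atoms that react in `C[S@:9](=[O:3])[S:2][CH2:1]C1CC1>>C[S:9][OH:3].C1CC1[CH:1]=[S:2]`? C1 is a methylene carbon: it bears a cyclopropyl group, two hydrogens, one of them H1, and S2. S2 links C1 to S9. S9 is a stereocentre as drawn, and it carries a methyl group and O3, doubly bonded to it.

The step drawn here, read from left to right, is a syn elimination of a thiosulfinate over five centres, giving a thiocarbonyl compound and a sulfenic acid.

Which bonds change? The H1-C1 bond breaks, the H1-O3 bond forms, and the S2-S9 bond breaks. C1-S2 rises to a double bond, and S9-O3 drops to a single bond. At the saddle point the reacting atoms form a ring of five atoms.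

What does each product bear? In `[S:2]=[CH:1]C1CC1`, C1 holds one hydrogen and the cyclopropyl group. In `C[S:9][OH:3]`, O3 carries the former H1.

B3LYP-D3(BJ)/def2-SVP, gas phase, for energies, geometries and harmonic frequencies alike; in this class one molecule passes through the saddle point, and both barriers count from the reactant at its lowest located minimum.

Vibrations keep half a quantum each even at absolute zero: the zero-point energy; its change on the way to the saddle point goes into the barrier.

The electronic barrier of this step, 18.2 kcal/mol, becomes 14.2 kcal/mol with zero-point energy: the correction amounts to -4.0 kcal/mol.

Over 96 counted steps of the class: a median correction of -3.5 kcal/mol, -3.9 kcal/mol to -3.3 kcal/mol for four in five; this step's correction lies under that range.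

The rule to carry over: electronic barrier less 3.5 kcal/mol gives the barrier with zero-point energy, within 0.4 kcal/mol for at least four in five counted steps.

Here: 14.7 kcal/mol with the median correction, 14.2 kcal/mol by the calculation: 0.5 kcal/mol apart, outside the margin. A basis as small as def2-SVP describes oxidised sulfur poorly. B3LYP-D3(BJ)/def2-SVP puts this step's electronic barrier too low: on the same geometries ωB97M-V/def2-TZVP gives 29.0 kcal/mol.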